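`F[C:5]([CH:4]=[CH2:9])=[CH2:6].O=C[C:7](F)=[CH2:8]`

What happens to this cycloaddition when the fluorine on C5 of the diene is replaced by an ethyl group?

Let us begin with the drawing, before any energy comes in. The fluoro member is `F[C:5]([CH:4]=[CH2:9])=[CH2:6].O=C[C:7](F)=[CH2:8]>>O=C[C@@:7]1(F)[CH2:9][CH:4]=[C:5](F)[CH2:6][CH2:8]1`, and the ethyl member differs only in its diene, `[CH2:9]=[CH:4][C:5](=[CH2:6])CC`. The partner is the same in both: C7 carries a fluorine and a formyl group, and C8 is a bare methylene end. In both members C6 joins C8 and C9 joins C7, two new bonds that close a ring of six atoms. Meanwhile C4-C5 rises to a double bond, and C9-C4, C5-C6 and C7-C8 each drop to a single bond. Now see where the varied group stands. It sits on C5, which gains no new bond of its own but stands right next to C6, which does.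

A forecaster saw these structures before any calculation. The forecaster reasoned that an ethyl group would be a mild donor that should raise the filled pi level of the diene. It expected a stronger frontier interaction with the dienophile from that. The forecaster reasoned that fluorine would be the opposite kind of group for this purpose, and that its sigma withdrawal would outweigh the donation from its lone pairs. The forecaster expected a lowered filled pi level and a weaker charge-transfer stabilization in the fluoro member. The forecaster expected the ethyl member to have the lower barrier, and it guessed a figure for the gap.

Here the level is ωB97M-V/def2-TZVP//B3LYP-D3(BJ)/def2-SVP in the gas phase, energies are told in electronic energy and a barrier is measured from the separated molecules, save where something else is named. Each member's transition state is the exo one; the endo paths are not compared here. The blind forecast that the ethyl member would have the lower barrier holds: the barrier in electronic energy above the separated molecules at ωB97M-V/def2-TZVP//B3LYP-D3(BJ)/def2-SVP in the gas phase for the ethyl member, 17.2 kcal/mol, is lower than that for the fluoro member, 18.7 kcal/mol. As for the size of the gap, the blind forecast of 2.5 kcal/mol for the gap by which the ethyl member would lie below the other, both barriers taken in electronic energy above the separated molecules at ωB97M-V/def2-TZVP//B3LYP-D3(BJ)/def2-SVP in the gas phase, came out 1.0 kcal/mol too large, which counts as a hit. In the calculation, the barrier in electronic energy above the separated molecules at ωB97M-V/def2-TZVP//B3LYP-D3(BJ)/def2-SVP in the gas phase of the fluoro member lies 1.5 kcal/mol above that of the ethyl member.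

Now let us look inside each transition state, one step at a time. By bond order is meant the Wiberg bond order in the IAO basis, by charge the IAO charge, at B3LYP-D3(BJ)/def2-SVP. The transition state is early in both members. The bond to ask about next is C6-C8, the new bond at the carbon beside the varied group, and its partner C9-C7 goes with it. At the transition state of the fluoro member, C6-C8 is further along than C9-C7, and C6-C8 is further along than C9-C7 at the transition state of the ethyl member. Elsewhere, the two members are about the same in the mean share of their change in bond order that the two forming bonds have made, the charge on C9, the charge on C7, the charge on C8 and the synchronicity, all at the transition state.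

Where does the step end? For the products, the reaction energy in electronic energy between the separate, relaxed molecules of the two sides at ωB97M-V/def2-TZVP//B3LYP-D3(BJ)/def2-SVP in the gas phase for the ethyl member, -50.3 kcal/mol, and that for the fluoro member, -49.5 kcal/mol, are about the same. With the energies taken from the geometry calculation itself, the barrier in electronic energy above the separated molecules at B3LYP-D3(BJ)/def2-SVP in the gas phase for the ethyl member, 9.5 kcal/mol, is lower than that for the fluoro member, 11.2 kcal/mol.

One atom remains, the carbon beside the varied group. The charge on C6 at the transition state of the ethyl member, -0.25 e, is more positive than that at the transition state of the fluoro member, -0.29 e.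

Does that charge go along with the barrier here?

In this pair the lower barrier in electronic energy above the separated molecules at ωB97M-V/def2-TZVP//B3LYP-D3(BJ)/def2-SVP in the gas phase goes with the less negative charge on C6 at the transition state.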